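The question: in the reaction of `[BH3-][NH3+]` with `COc1ccc(CC=O)cc1`, which bonds change, where does the transition state lie, how high is the barrier, and how do the changing bonds stand relative to one another?

Answer. At the reactant end of the path stand two molecules, `[BH3-:6][NH3+:4]` and `COc1ccc(C[CH:9]=[O:7])cc1`. On the boron side, B6 carries H6 and two other hydrogens, N4 carries H4 and two other hydrogens, and a single bond joins B6 to N4. On the carbonyl side, C9 is doubly bonded to O7 and carries one hydrogen and a methylene group. That methylene group stands on a benzene ring, and the ring carries a methoxy group in the para position.

On the other side of the arrow stand `[BH2:6][NH2:4]` and `COc1ccc(C[CH2:9][OH:7])cc1`. Compared with the reactants, B6 and N4 have each lost one hydrogen. In the alcohol, C9 carries two hydrogens, the former H6 among them, and O7 carries the former H4. Two bonds form, H6-C9 and H4-O7. Two bonds break, B6-H6 and H4-N4. C9-O7 drops to a single bond. The benzene ring, the methoxy group and the methylene group stand on neither list.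

As drawn, from left to right, this step is a transfer of two hydrogens from an amine borane to a carbonyl group.

Three things are open. Where on the path does the transition state lie? How high is it? How far has each of the four bonds come there, and at what position does each reach the middle of its change? For the bonds, by bond order is meant the Wiberg bond order in the IAO basis. As for the energies, barriers are counted from the complex of the two partners; unless something else is named they are given in electronic energy, in the gas phase, at B3LYP-D3(BJ)/def2-SVP.

The atoms to look at are the two moving hydrogens: H4 between N4 and O7, H6 between B6 and C9. On the computed path, 2% into the stretch of the path in which the bonds change, the electronic energy at B3LYP-D3(BJ)/def2-SVP in the gas phase stands at 3.3 kcal/mol above the complex of the two partners; H4-O7 is 1.75 Å long (bond order 0.08), H6-C9 is 2.02 Å long (0.07), H4-N4 is 1.04 Å long (0.82), B6-H6 is 1.23 Å long (0.89).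

Next comes the top of the climb. In the calculation, the transition state lies at 45% of the stretch of the path in which the bonds change, and judged by how far the bond changes have come, the transition state is early. The transition state carries a barrier of 10.0 kcal/mol in electronic energy above the complex of the two partners at B3LYP-D3(BJ)/def2-SVP in the gas phase. Right beside it stands a barrier of 14.0 kcal/mol in electronic energy above the complex of the two partners at ωB97M-V/def2-TZVP//B3LYP-D3(BJ)/def2-SVP in the gas phase.

How do the four bonds stand at that saddle point? Take H6 and its two bonds. B6-H6 and H6-C9 are about equally far along at the transition state. Then take H4 and its two bonds: at the transition state, H4-O7 and H4-N4 are about equally far along. Across the two hydrogens, at the transition state, H4-O7 is less advanced than B6-H6, and H6-C9 is further along than H4-N4 at the transition state.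

Where does each bond reach the middle of its change? On the side of H6, H6-C9 reaches half of its change at 46% of the stretch of the path in which the bonds change, and B6-H6 reaches half of its change at 45% of that stretch. On the side of H4, H4-O7 reaches half of its change at 51% of that stretch, and H4-N4 reaches half of its change at 51% of that stretch. For the profile as a whole, the path has a single stage.

Past the top of the climb, the same two hydrogens are again the atoms to look at. On the computed path, 49% into the stretch of the path in which the bonds change, the electronic energy at B3LYP-D3(BJ)/def2-SVP in the gas phase stands at 9.2 kcal/mol above the complex of the two partners; H4-O7 is 1.27 Å long (bond order 0.39), H6-C9 is 1.29 Å long (0.55), H4-N4 is 1.23 Å long (0.50), B6-H6 is 1.44 Å long (0.39).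

The point at 49% of that stretch is not the path's end: its energy stands 27.0 kcal/mol above the minimum at the product end of the path. The calculation gives a reaction energy in electronic energy between the minima at the two ends of the path at B3LYP-D3(BJ)/def2-SVP in the gas phase that comes to -17.8 kcal/mol.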